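`C[N+:2](C)([O-:8])[CH2:3]/[CH:7]=[CH:9]/c1cccc(F)c1>>C[N:2](C)[O:8][C@@H:9](c1cccc(F)c1)[CH:7]=[CH2:3]`

`C[N+:2](C)([O-:8])[CH2:3]/[CH:7]=[CH:9]/c1ccc(C#N)cc1>>C[N:2](C)[O:8][C@@H:9](c1ccc(C#N)cc1)[CH:7]=[CH2:3]`

Each of the two reactions drawn here, read from left to right, is a [2,3]-Meisenheimer rearrangement of an allylic amine oxide.

The 3-fluorophenyl member and the 4-cyanophenyl member share the same reacting chain from N2 to C9. In each reactant, N2 is a formally cationic nitrogen carrying two methyl groups, the formally anionic oxygen O8 and the methylene carbon C3. C3 is joined to C7, and C7 is double-bonded to C9, which bears the aryl ring. Both reactants are neutral overall, with the two formal charges on adjacent atoms. In the same step of each reaction, C9-O8 forms and C3-N2 breaks. C7-C3 rises to a double bond and C9-C7 drops to a single bond. The nitrogen-oxygen bond stays in place. The one change between the members lies in the aryl ring on C9, an atom that gains a bond. In the 3-fluorophenyl member a fluorine stands meta to the ring carbon attached to C9; in the 4-cyanophenyl member a cyano group stands para to that carbon. Neither substituent stands on a reacting atom or on an atom next to one. Each product is an uncharged hydroxylamine ether: O8 links N2, still bearing its two methyl groups, to C9. C9 carries hydrogen, the aryl ring and C7, and C7 is double-bonded to the terminal methylene carbon C3. C9 is a stereocentre in each product, drawn as one configuration.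

A barrier means, for both members, the height above the reactant at its lowest located minimum; one set of geometries, from the gas phase, serves both media; no lower barrier is named where the two lie within 1.0 kcal/mol; electronic energy and the level B3LYP-D3(BJ)/def2-SVP hold for every barrier here.

The 3-fluorophenyl member comes to a barrier of 9.2 kcal/mol in the gas phase, the 4-cyanophenyl member to one of 9.7 kcal/mol; the gap, 0.5 kcal/mol, is too close to call.

The 3-fluorophenyl member's barrier stands at 13.8 kcal/mol and the 4-cyanophenyl member's at 15.3 kcal/mol in a conductor-like polarizable continuum model of acetonitrile; the gap is 1.5 kcal/mol, and the lower barrier is the 3-fluorophenyl member's.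

Set against the gas phase, the conductor-like model of acetonitrile moves the 3-fluorophenyl member's barrier by +4.6 kcal/mol and the 4-cyanophenyl member's by +5.6 kcal/mol; the 4-cyanophenyl member's barrier less the 3-fluorophenyl member's makes a gap of +0.5 kcal/mol before the change and of +1.5 kcal/mol after, a move of 1.0 kcal/mol.

With 40 pairs of 31 reactions of this class counted, a gap moves by 0.9 kcal/mol in the median where a barrier moves by 4.6 kcal/mol (sizes alone), and by 1.2 kcal/mol or less in eight pairs of ten; where the gap is called in the gas phase, in 19 pairs, the order holds in the conductor-like model of acetonitrile in 17, turns in none and is too close to call in 2; this pair is among those counted.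

With a further pair of the class in view, the gap in the conductor-like model of acetonitrile is estimated as the gap in the gas phase, plus or minus 1.2 kcal/mol in eight cases of ten; a barrier by itself moves by 4.6 kcal/mol in the median, at least twice as far as a gap (0.9 kcal/mol); none of these numbers says how accurate the continuum model is.

The gap of this pair moves by 1.0 kcal/mol, which lies within the 1.2 kcal/mol of eight in ten; the order of the two is too close to call in the gas phase and called in the conductor-like model of acetonitrile, with the 3-fluorophenyl member the lower.

How often such an estimate holds was counted on some computed cases of the class; for further cases it may hold less often.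

With the geometries unchanged, a better level, ωB97M-V/def2-TZVP, gives gas-phase barriers of 20.4 kcal/mol for the 3-fluorophenyl member and 21.9 kcal/mol for the 4-cyanophenyl member. By those values the 3-fluorophenyl member has the lower barrier.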